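Question: for the addition of `[CH2-]/[NH+]=N/N` to `C=C` that gives `C=CN(N)NC`, how high is the barrier, how long are the two forming bonds at the saddle point, and where does the saddle point lie between the two sides?

The forecaster thought at once that this would not be a cycloaddition. It reasoned that the dipole would in effect insert into a vinylic carbon-hydrogen bond of the ethene. The labelled reaction is `N/[N:2]=[NH+:9]/[CH2-:5].C=[CH2:1]>>C=[CH:1][N:2](N)[NH:9][CH3:5]`. As drawn, N2-C1 forms, C5-H1 forms and C1-H1 breaks, and the reacting atoms C1, H1, C5, N9 and N2 make a ring of five atoms at the transition state. In the reactant C5 carries a formal negative charge and N9 a formal positive one. The product is drawn without formal charges.

On the barrier, the forecaster reasoned that a strong vinylic bond to hydrogen would have to be cleaved. It thought that N2 would have to attack the very same carbon inside a cramped small ring. The angle at the transferring hydrogen was expected to be bent away from a straight line. The forecaster argued that C1 would have to keep partial bonds to both H1 and N2 beside its other substituents. The amino group on N2 was expected to add some nucleophilic character to the dipole, but the forecaster judged that this would not help an attack on an unactivated ethene carbon. From all this a high barrier was expected.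

On the geometry, the forecaster pictured the hydrogen roughly in the middle of its transfer. It expected the C5-H1 distance to be somewhat longer than the breaking C1-H1 distance, because the step should release much energy. The forecaster reasoned that N2-C1 would have to be fairly developed to make up for the weakening bond to hydrogen, and that the ring would force the two atoms close.

On the position of the saddle point, the forecaster argued that a charge-separated reactant and a neutral product should make the step strongly energy-releasing. It reasoned that this should favour an early transition state. The forecaster thought that the distortion and the partly transferred hydrogen would push it toward the middle, but its guess was early.

Bond orders (Wiberg, IAO basis) and IAO charges are ours, at B3LYP-D3(BJ)/def2-SVP on the geometries of the RGD1 data set. The saddle point and the energies are that set's own: electronic energies at B3LYP-D3/TZVP in the gas phase, each side as the set optimised it, each molecule on its own. The set assigned the saddle point to this reaction with a trained classifier, and it reports no path followed from it at a DFT level.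

Geometry comes first. For the transferring hydrogen and its new partner, the optimised saddle point has a C5-H1 distance of 1.62 Å at the transition state. Concerning this distance, the forecast of 1.50 Å for C5-H1 is 0.12 Å shorter than the calculated value and counts as a hit. On the side that the hydrogen leaves, the same structure shows a C1-H1 distance of 1.23 Å. Between the nitrogen and the vinylic carbon the calculation finds an N2-C1 distance of 1.81 Å. The forecast of 1.75 Å for N2-C1 is 0.06 Å shorter than the calculated value and counts as a hit.

The bond orders describe the same picture. The two forming bonds compare as follows: the bond order of C5-H1 at the transition state, 0.30, is smaller than that of N2-C1, 0.60. The breaking bond keeps a C1-H1 bond order of 0.64 at the transition state. Inside the dipole the computed values are a C5-N9 bond order of 1.27 and an N2-N9 bond order of 1.12. Expressed as shares of each bond's change, N2-C1 has made 54% of its change in bond order, while C5-H1 has made 32% of its change in bond order. For the breaking bond, C1-H1 has made 33% of its change in bond order. On average the three forming and breaking bonds stand at 39% of their change in bond order. As to where the saddle point lies, the blind forecast that the transition state would be early holds: the saddle point is early.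

The energies close the answer. The step comes with a reaction energy that comes to -31.0 kcal/mol. For the back reaction there is a 67.0 kcal/mol reverse barrier above the product. In the forward direction the calculation gives a barrier above the separate reactants that comes to 36.0 kcal/mol. On this height, the blind forecast of 50.0 kcal/mol for the barrier lies 14.0 kcal/mol over the calculated value.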